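Two bonds change in `C1CC1[S-:9].CC[S:4][S:8]C>>CC[S:4][S:9]C1CC1.C[S-:8]`: S9-S4 forms and S4-S8 breaks. On the left, S9 carries the negative charge and is bonded to a carbon of a three-membered ring, while the disulfide joins S4, with its ethyl group, to S8, with its methyl group. On the right, S4 is bonded to S9 in a new disulfide, and S8 carries the negative charge, still bonded to its methyl group. The formal charge thus passes from S9 to S8, and S4 is the atom at which both bond changes take place.

The step drawn here, read from left to right, is a thiol-disulfide exchange, in which a thiolate attacks one sulfur of a disulfide and the other sulfur leaves as a thiolate. This calculation treats one thiolate anion and one disulfide in a continuum model of the solvent, with no explicit solvent molecule and with no thiol or added base.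

Between the two ends of this step lies a saddle point, and its height is the quantity at issue. How high does it stand? With which method is that height obtained? What part does the surrounding medium play in the number? And where does the step end, relative to where it began?

A number needs a stated convention: the level is ωB97M-V/def2-TZVP//B3LYP-D3(BJ)/ma-def2-SVP (with p functions on hydrogen) in a conductor-like polarizable continuum model of water, the energies are given in electronic energy and a barrier is counted from the separated molecules, unless something else is named; the geometries were optimised in that medium too. The step carries a 9.5 kcal/mol barrier above the separated molecules, in electronic energy at ωB97M-V/def2-TZVP//B3LYP-D3(BJ)/ma-def2-SVP (with p functions on hydrogen) in a conductor-like polarizable continuum model of water.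

The next variable is the method, with the structures held fixed. On this question, one set of structures, the saddle point and the minima on both sides as optimised at B3LYP-D3(BJ)/ma-def2-SVP (with p functions on hydrogen), gives a barrier in electronic energy above the separated molecules in a conductor-like polarizable continuum model of water of 2.0 kcal/mol at B3LYP-D3(BJ)/ma-def2-SVP (with p functions on hydrogen), 4.7 kcal/mol at PBE0-D3(BJ)/def2-TZVP, 11.7 kcal/mol at ωB97X-D/def2-TZVP and 9.5 kcal/mol at ωB97M-V/def2-TZVP.

The medium comes last, with the method held at the level of the geometries. Three continuum media are available for comparison. For the first, going from the gas phase to a conductor-like polarizable continuum model of dichloromethane at B3LYP-D3(BJ)/ma-def2-SVP (with p functions on hydrogen), both on the geometries optimised in a conductor-like polarizable continuum model of water, in electronic energy, raises the barrier, counted from the separated molecules, by 15.0 kcal/mol. For the second, going from the gas phase to a conductor-like polarizable continuum model of acetonitrile at B3LYP-D3(BJ)/ma-def2-SVP (with p functions on hydrogen), both on the geometries optimised in a conductor-like polarizable continuum model of water, in electronic energy, raises the barrier, counted from the separated molecules, by 16.5 kcal/mol. For the third, the medium of the geometries, going from the gas phase to a conductor-like polarizable continuum model of water at B3LYP-D3(BJ)/ma-def2-SVP (with p functions on hydrogen), both on the geometries optimised in a conductor-like polarizable continuum model of water, in electronic energy, raises the barrier, counted from the separated molecules, by 16.8 kcal/mol.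

What remains is where the step leads, on the far side of the saddle point. The step has a 1.3 kcal/mol reaction energy between the minima at the two ends of the path, in electronic energy at ωB97M-V/def2-TZVP//B3LYP-D3(BJ)/ma-def2-SVP (with p functions on hydrogen) in a conductor-like polarizable continuum model of water. The path also has a 0.6 kcal/mol reaction energy between the minima at the two ends of the path, in electronic energy at B3LYP-D3(BJ)/ma-def2-SVP (with p functions on hydrogen) in a conductor-like polarizable continuum model of water.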